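`COC(=O)[C:1](C)=[N+:9]=[N-:3].C1COC(C[C:7]#[CH:6])O1`

Question: what does putting the 1,3-dioxolan-2-yl group in the place of the acetoxymethyl group do to the barrier and the transition state of the addition of a diazo ester to a terminal alkyne?

The reacting atoms form a ring of five atoms, C1, N9, N3, C6 and C7, here for the 1,3-dioxolan-2-yl member: `COC(=O)[C:1](C)=[N+:9]=[N-:3].C1COC(C[C:7]#[CH:6])O1>>COC(=O)[C@@:1]1(C)[N:9]=[N:3][CH:6]=[C:7]1CC1OCCO1`. The diazo partner in both members is `COC(=O)[C:1](C)=[N+:9]=[N-:3]`, with the methyl and ester groups on C1. C1-C7 and N3-C6 form in the same step. In the drawn product, `COC(=O)[C@@:1]1(C)[N:9]=[N:3][CH:6]=[C:7]1CC1OCCO1`, C1-N9 drops to a single bond, and C7-C6 goes from triple to double. C6 is the terminal alkyne carbon, and C7 carries a methylene carbon. The varied group stands on that methylene: the acetoxymethyl group in `[CH:6]#[C:7]CCOC(C)=O`, the 1,3-dioxolan-2-yl group in `[CH:6]#[C:7]CC1OCCO1`. The methylene is next to C7, an atom that gains a bond, and the varied group lies beyond it. The change therefore touches no reacting atom and no neighbour of one.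

What happens to the barrier? How far has each new bond come in each member, and how evenly? Where does the step end?

The setting, unless another is named: electronic energy, ωB97M-V/def2-TZVP//B3LYP-D3(BJ)/def2-SVP, the gas phase, with a barrier measured from the separated molecules. For the exchange of the two groups, from the acetoxymethyl member to the 1,3-dioxolan-2-yl member the barrier in electronic energy above the separated molecules at ωB97M-V/def2-TZVP//B3LYP-D3(BJ)/def2-SVP in the gas phase goes down by 1.1 kcal/mol, from 17.5 kcal/mol to 16.4 kcal/mol.

The questions at the transition state go to C1-C7, the bond on C7, and then to N3-C6. The bond orders are of Wiberg's kind, in the IAO basis, at B3LYP-D3(BJ)/def2-SVP. In the comparison of the pair, the two members are about the same in the mean share of their change in bond order that the two forming bonds have made, the share of its change in bond order that C1-C7 has made, the share of its change in bond order that N3-C6 has made and the synchronicity, all at the transition state. Within each member, N3-C6 and C1-C7 are about equally far along at the transition state of the acetoxymethyl member, and at the transition state of the 1,3-dioxolan-2-yl member, N3-C6 and C1-C7 are about equally far along.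

Where on the path does the saddle point stand? In the calculation, the transition state is early in both members.

And where does the step end? The reaction energy in electronic energy between the separate, relaxed molecules of the two sides at ωB97M-V/def2-TZVP//B3LYP-D3(BJ)/def2-SVP in the gas phase for the acetoxymethyl member, -51.5 kcal/mol, and that for the 1,3-dioxolan-2-yl member, -50.6 kcal/mol, are about the same.

How far does the effect on the barrier hang on the level? The barrier in electronic energy above the separated molecules at B3LYP-D3(BJ)/def2-SVP in the gas phase for the 1,3-dioxolan-2-yl member, 10.9 kcal/mol, is lower than that for the acetoxymethyl member, 12.0 kcal/mol.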